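What can be read off before any energy is asked for? The diazo compound `CC[C:1](C)=[N+:2]=[N-:7]` has a methyl and an ethyl group on C1, and N2 stands between C1 and the terminal nitrogen N7, which carries no group at all. The alkyne `CCO[C:4]#[CH:9]` has an ethoxy group on C4 and a single hydrogen on C9. So one end of each partner is substituted and the other end is bare.

Which atoms can meet? There are two answers. C1 may bond to C4 and N7 to C9: that is the substituted carbon at carbon path, and it ends in `CCO[C:4]1=[CH:9][N:7]=[N:2][C@:1]1(C)CC`. Or C1 may bond to C9 and N7 to C4: that is the substituted carbon at nitrogen path, and it ends in `CCO[C:4]1=[CH:9][C@@:1](C)(CC)[N:2]=[N:7]1`. Each path forms two new bonds. In each product C4 and C9 are joined by a double bond, N2 and N7 are joined by a double bond, and C1-N2 is a single bond.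

What could the structures alone suggest? The forecaster reasoned that the ethoxy oxygen would polarise the triple bond. It thought that C9 would carry the largest coefficient in the filled frontier orbital. It thought that C4 would be the electron-poor end with the largest coefficient in the empty one. The forecaster judged that C1 would be the nucleophilic end of the dipole and N7 the electrophilic end. It mistakenly expected that pairing C1 with C9 and N7 with C4 would satisfy the main orbital interactions in both directions, though those polarities in fact match C1 with C4 and N7 with C9. The forecaster expected that the methyl and ethyl groups on C1 would collide with the ethoxy group if C1 approached C4. It reasoned that the product of the substituted carbon at nitrogen path would gain stabilisation from an ethoxy group on a carbon doubly bonded to nitrogen, but this premise was mistaken: in that product C4 is doubly bonded to C9 and only singly bonded to N7. The forecaster expected that the substituted carbon at nitrogen path would have the lower barrier, and it guessed the size of the gap.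

Now the two barriers. Unless something else is named, an energy here is an electronic energy at ωB97M-V/def2-TZVP on geometries from B3LYP-D3(BJ)/def2-SVP in the gas phase, and a barrier is counted from the separated molecules. The blind forecast that the substituted carbon at nitrogen path would have the lower barrier does not hold: the barrier in electronic energy above the separated molecules at ωB97M-V/def2-TZVP//B3LYP-D3(BJ)/def2-SVP in the gas phase on the substituted carbon at nitrogen path, 11.9 kcal/mol, is higher than that on the substituted carbon at carbon path, 10.2 kcal/mol. As for the width of the separation, the blind forecast of 3.0 kcal/mol for the gap by which the substituted carbon at nitrogen path would lie below the other, both barriers taken in electronic energy above the separated molecules at ωB97M-V/def2-TZVP//B3LYP-D3(BJ)/def2-SVP in the gas phase, came out 4.7 kcal/mol too large.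

How do the new bonds stand at these two saddle points? By bond order is meant the Wiberg bond order in the IAO basis, by charge the IAO charge, at B3LYP-D3(BJ)/def2-SVP. Each transition state has the reacting atoms in a ring of five atoms. C1-C4 has covered 27% of the way to its product bond order at the transition state of the substituted carbon at carbon path, and N7-C9 has covered 19% of the way to its product bond order. C1-C9 has covered 26% of the way to its product bond order at the transition state of the substituted carbon at nitrogen path, and N7-C4 has covered 18% of the way to its product bond order. The transition state is early in both paths.

Now the distance between the two barriers itself. The barrier in electronic energy above the separated molecules at ωB97M-V/def2-TZVP//B3LYP-D3(BJ)/def2-SVP in the gas phase of the substituted carbon at nitrogen path lies 1.7 kcal/mol above that of the substituted carbon at carbon path. The substituted carbon at carbon path is favoured over the substituted carbon at nitrogen path, of the paths computed.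

Do the products stand apart as well? The reaction energy in electronic energy between the separate, relaxed molecules of the two sides at ωB97M-V/def2-TZVP//B3LYP-D3(BJ)/def2-SVP in the gas phase on the substituted carbon at nitrogen path, -69.2 kcal/mol, is higher than that on the substituted carbon at carbon path, -71.0 kcal/mol.

And does the order of the barriers hang on the method? The barrier in electronic energy above the separated molecules at B3LYP-D3(BJ)/def2-SVP in the gas phase on the substituted carbon at carbon path, 7.2 kcal/mol, is lower than that on the substituted carbon at nitrogen path, 8.4 kcal/mol.

That leaves the atoms themselves: what charge does each carry at the transition state? The charge on C1 at the transition state of the substituted carbon at carbon path, 0.03 e, and that at the transition state of the substituted carbon at nitrogen path, 0.05 e, are about the same. The alkyne carbons of one path show -0.37 e on C9 at the transition state of the substituted carbon at carbon path and 0.10 e on C4. Those of the other path show -0.35 e on C9 at the transition state of the substituted carbon at nitrogen path and 0.10 e on C4. The charge on N7 at the transition state of the substituted carbon at nitrogen path, -0.16 e, is more negative than that at the transition state of the substituted carbon at carbon path, -0.11 e.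

Does the charge on N7 go along with the barrier?

In this pair the lower barrier in electronic energy above the separated molecules at ωB97M-V/def2-TZVP//B3LYP-D3(BJ)/def2-SVP in the gas phase goes with the less negative charge on N7 at the transition state.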